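The cyanomethyl member: `[BH3-:1][NH3+:6].N#CC[N:9]=[CH2:7]>>[BH2:1][NH2:6].N#CC[NH:9][CH3:7]`. The cyclopropyl member: `[BH3-:1][NH3+:6].C1CC1[N:9]=[CH2:7]>>[BH2:1][NH2:6].C1CC1[NH:9][CH3:7]`. One class holds both reactions shown: taken from left to right as drawn, either one is a transfer of two hydrogens from an amine borane to an imine.

Single change first: the group on N9 is cyanomethyl in the cyanomethyl member and cyclopropyl in the cyclopropyl member. Left-hand side of both: the amine borane, with a formal negative charge on B1 and a formal positive charge on N6, next to the imine, whose methylene end C7 is double-bonded to N9. Right-hand side of both: a neutral molecule of B1 and N6 with two hydrogens on each, next to a secondary amine in which N9 carries the former H6 and C7 is a methyl carbon. Two bonds form, H6-N9 and H1-C7. Two break, H6-N6 and B1-H1. C7-N9 drops to a single bond. On each side the changed group is bonded directly to N9, an atom whose bonds change. The cyano group lies one carbon away from N9; the cyclopropyl ring is joined to N9 through one ring carbon.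

Neither the kind of energy nor the medium changes: each number is an electronic reaction energy in the gas phase; lower means further towards the negative; at 1.0 kcal/mol or less apart, two reaction energies are too close to call; the same structures, those optimised at B3LYP-D3(BJ)/def2-SVP, are used at both levels; either member's reaction energy is a difference between the separate, relaxed molecules of the two sides: right-hand side less left-hand side. At B3LYP/def2-SVP, -35.0 kcal/mol is computed as the reaction energy of the cyanomethyl member, -29.8 kcal/mol as that of the cyclopropyl member; the two differ by 5.2 kcal/mol, with the cyanomethyl member the lower. At B3LYP-D3(BJ)/def2-SVP the reaction energy of the cyanomethyl member is -35.3 kcal/mol and that of the cyclopropyl member -30.0 kcal/mol; the cyanomethyl member's reaction energy is the lower of the two, by 5.3 kcal/mol. The difference, the cyclopropyl member's reaction energy less the cyanomethyl member's, is itself a reaction energy: that of a formal exchange, the cyclopropyl member's reaction run forwards and the cyanomethyl member's run backwards. From B3LYP/def2-SVP to B3LYP-D3(BJ)/def2-SVP, -0.3 kcal/mol is the shift of the cyanomethyl member's reaction energy and -0.2 kcal/mol that of the cyclopropyl member's; the difference between the two changes by 0.1 kcal/mol, from +5.2 kcal/mol to +5.3 kcal/mol. In this class, where 152 pairs of 126 reactions are counted, a reaction energy shifts by 0.3 kcal/mol in the median, a difference by 0.2 kcal/mol (sizes only); eight in ten differences change by 0.7 kcal/mol at most; for the 98 pairs that can be ranked at B3LYP/def2-SVP, the ranking at B3LYP-D3(BJ)/def2-SVP is the same in 90, reversed in none and too close to call in 8; this pair was itself counted for the class. On a further pair from this class, no correction is applied: the difference at B3LYP/def2-SVP is taken over at B3LYP-D3(BJ)/def2-SVP, and eight times out of ten that misses by 0.7 kcal/mol or less; the lower member stays the lower in 90 of 98 pairs that can be ranked; one reaction energy alone shifts by 0.3 kcal/mol in the median, more than the 0.2 kcal/mol of a difference but short of double; the counts compare one setting with the other and give no verdict on either level. Held against that rule, this pair's difference changes by 0.1 kcal/mol, within the rule's 0.7 kcal/mol; the cyanomethyl member stays the lower member, at B3LYP/def2-SVP and at B3LYP-D3(BJ)/def2-SVP.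

How often such an estimate holds was counted on some computed cases of the class; for further cases it may hold less often.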